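`CC(C)/[CH:5]=[S+:4]/[O-:8].C1CC([CH:1]=[CH2:2])C1>>CC(C)[C@H:5]1[S:4][O:8][CH2:2][C@@H:1]1C1CCC1`

`CC(C)/[CH:5]=[S+:4]/[O-:8].Clc1cccc([CH:1]=[CH2:2])c1>>CC(C)[C@@H:5]1[S:4][O:8][CH2:2][C@H:1]1c1cccc(Cl)c1`

The pair shown is made of two reactions of a single class: from left to right as drawn, a 1,3-dipolar cycloaddition of a sulfine (a thiocarbonyl oxide) to an alkene each time.

The cyclobutyl member and the 3-chlorophenyl member have the same sulfine on the left-hand side: an isopropyl group and a hydrogen on C5, a double bond C5-S4, and O8 attached to S4, with a formal positive charge on S4 and a formal negative charge on O8. Its partner on that side is in each case a monosubstituted alkene, with the double bond C1-C2 and a methylene end at C2. The right-hand side of each reaction is one neutral molecule, a saturated five-membered ring in the sequence C5, S4, O8, C2, C1, with sulfur and oxygen as neighbours. In both members, C5-C1 forms and O8-C2 forms. C5-S4 drops to a single bond, and C1-C2 drops to a single bond. No connection between two atoms of the left-hand side is gone; the two formal charges are. The one group that is changed stands on C1, an atom whose bonds change: on the left-hand side on an alkene carbon, on the right-hand side on the ring carbon between C5 and C2. In the cyclobutyl member it is a four-membered carbon ring joined to C1 through one of its ring atoms. In the 3-chlorophenyl member it is a benzene ring joined to C1 through one ring atom, with its chlorine in the meta position, four bonds from C1.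

The structures of reactants and products were optimised once, at B3LYP-D3(BJ)/def2-SVP, and both levels use them; gas phase and electronic energy are common to the four reaction energies; which member has the lower, that is the more negative, reaction energy is said only for differences above 1.0 kcal/mol; for both members the reaction energy is taken between the separate, relaxed molecules of the two sides, right-hand side less left-hand side. At B3LYP/def2-SVP the cyclobutyl member shows a reaction energy of -35.2 kcal/mol, the 3-chlorophenyl member one of -32.5 kcal/mol; the two differ by 2.7 kcal/mol, with the cyclobutyl member the lower. The reaction energies at B3LYP-D3(BJ)/def2-SVP are -45.0 kcal/mol (the cyclobutyl member) and -42.4 kcal/mol (the 3-chlorophenyl member); the difference comes to 2.6 kcal/mol, and the lower value belongs to the cyclobutyl member. Run the 3-chlorophenyl member's reaction forwards and the cyclobutyl member's backwards, on paper: the energy of that exchange is the 3-chlorophenyl member's reaction energy less the cyclobutyl member's. The shifts from B3LYP/def2-SVP to B3LYP-D3(BJ)/def2-SVP are -9.8 kcal/mol (the cyclobutyl member) and -9.9 kcal/mol (the 3-chlorophenyl member): the difference goes from +2.7 kcal/mol to +2.6 kcal/mol, a change of 0.1 kcal/mol. In this class, where 480 pairs of 376 reactions are counted, this change of level shifts a reaction energy by 9.4 kcal/mol and the difference within a pair by 0.5 kcal/mol, median sizes; in eight pairs out of ten the difference changes by at most 1.2 kcal/mol; a lower member is named at B3LYP/def2-SVP in 372 pairs; at B3LYP-D3(BJ)/def2-SVP that member stays lower in 347, gives way in none, and the call is too close in 25; that count includes this pair. For one more pair from the class, the difference at B3LYP/def2-SVP serves as the estimate at B3LYP-D3(BJ)/def2-SVP, to within 1.2 kcal/mol eight times out of ten; the ranking is kept in 347 of 372 ranked pairs; the 0.5 kcal/mol of a difference compares with 9.4 kcal/mol for a reaction energy on its own: at least double; what is measured is the change of level, not the error of either level. Held against that rule, this pair's difference changes by 0.1 kcal/mol, within the rule's 1.2 kcal/mol; and the cyclobutyl member keeps the lower reaction energy from B3LYP/def2-SVP to B3LYP-D3(BJ)/def2-SVP.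

How often such an estimate holds was counted on some computed cases of the class; for further cases it may hold less often.

The def2-SVP basis is too small for the bonds of oxidised sulfur. The reaction energies are better taken from ωB97M-V/def2-TZVP, which on the same geometries gives -36.3 kcal/mol for the cyclobutyl member and -34.4 kcal/mol for the 3-chlorophenyl member.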